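Look first at what the drawing tells you. The reactant `N[C:3](=[O:7])C[C:9](O)(O)[C:4](N)=O` is an open chain with an amide group at each end. C3 is the carbonyl carbon of one amide and O7 is its oxygen. A methylene group joins C3 to C9, and C9 carries two hydroxyl groups and the second amide carbon, C4. In the product `N[C:4](=O)[O:7][C:3]1(N)C[C:9]1(O)O` you find a ring of three carbons made of C3, the methylene carbon and C9. The amino group still sits on C3, and O7 now links C3 to C4.

Which bonds have to change? C9-C3 forms and closes the small ring. C4-O7 forms. C9-C4 breaks. C3-O7 drops to a single bond. The whole amide group around C4 therefore moves from carbon to oxygen. The reacting atoms C3, O7, C4 and C9 form a ring of four atoms at the transition state.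

What would you say with only the drawings in hand? The forecaster reasoned that O7 would attack C4 as the opening move. It thought that C9-C4 would loosen only once that new bond was substantially made, and that C9 would swing toward C3 afterwards. The forecaster concluded that C4-O7 would run ahead of C9-C3, and it pictured a single transition state that would separate two distinct stages of motion. The forecaster argued that the product would give up a stabilised amide carbonyl for a small ring, so the transition state should look like the product and lie late. The forecaster judged that the cost should come from the lost amide conjugation, the ring being built and the carbon-carbon bond being broken.

Now walk the path with me. Two conventions before any number: energies are given in electronic energy at B3LYP-D3(BJ)/def2-SVP in the gas phase, unless something else is named, and a barrier is counted from the minimum at the reactant end of the path. Also, bond orders are Wiberg bond orders in the IAO basis.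

Where do the four atoms stand at the start of the stretch? Look at the gap between O7 and C4 and at the bond that still ties C4 to C9: 1% into the stretch of the path in which the bonds change, the electronic energy at B3LYP-D3(BJ)/def2-SVP in the gas phase stands at 32.3 kcal/mol above the minimum at the reactant end of the path; C9-C3 is 2.24 Å long (bond order 0.02), C4-O7 is 2.10 Å long (0.11), C9-C4 is 1.62 Å long (0.86).

Where does the top come? In the calculation, the transition state comes at 57% of the stretch of the path in which the bonds change. The climb to it is a barrier in electronic energy above the minimum at the reactant end of the path at B3LYP-D3(BJ)/def2-SVP in the gas phase that comes to 83.7 kcal/mol. Single points on the same geometries return a barrier in electronic energy above the minimum at the reactant end of the path at ωB97M-V/def2-TZVP//B3LYP-D3(BJ)/def2-SVP in the gas phase that comes to 85.5 kcal/mol. On the height, the blind forecast of 55.0 kcal/mol for the barrier in electronic energy above the minimum at the reactant end of the path at B3LYP-D3(BJ)/def2-SVP in the gas phase was 28.7 kcal/mol too low.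

Now go to the product end and look at the same three distances again, this time with your eye on the three-carbon ring and on the separation of C4 from C9: 98% into the stretch of the path in which the bonds change, the electronic energy at B3LYP-D3(BJ)/def2-SVP in the gas phase stands at 64.6 kcal/mol above the minimum at the reactant end of the path; C9-C3 is 1.60 Å long (bond order 0.82), C4-O7 is 1.38 Å long (0.97), C9-C4 is 2.56 Å long (0.01).

Do the two new bonds arrive one by one? Concerning the sequence, the blind forecast that C4-O7 would change before C9-C3 along the path holds: along the path C4-O7 changes before C9-C3. The forecast that the path would run in two stages does not hold: along the path the bonds change in one stage. As for the place of the saddle point, the forecast that the transition state would be late holds: judged by how far the bond changes have come, the transition state is late.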